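Hydrogen member: `[CH:1]#[N+:9][CH2-:2].C[C:7]#[C:6]c1ccccc1Cl>>C[C:7]1=[C:6](c2ccccc2Cl)[CH:1]=[N:9][CH2:2]1`. Methyl member: `C[C:1]#[N+:9][CH2-:2].C[C:7]#[C:6]c1ccccc1Cl>>C[C:1]1=[N:9][CH2:2][C:7](C)=[C:6]1c1ccccc1Cl`. The two reactions drawn here belong to one class: read from left to right, each is a 1,3-dipolar cycloaddition of a nitrile ylide to an alkyne.

The same in both: the alkyne, an internal one, with a methyl group on C7 and an ortho-chlorophenyl ring on C6. The chlorine stands on the ring carbon next to the one carrying C6. The ylide skeleton is shared too: C1 is triply bonded to N9, which bears the formal positive charge, and N9 is joined to C2, a methylene end with the formal negative charge. In the hydrogen member and the methyl member alike, two bonds form, C1-C6 and C2-C7, and no bond breaks as drawn. C6-C7, a triple bond in the alkyne, is a double bond in the product, and the ylide's carbon-nitrogen triple bond is drawn double there. The one change: C1 carries a hydrogen in the hydrogen member and a methyl group in the methyl member. That group sits directly on a reacting atom, C1, which gains a bond to C6. Each product is a neutral five-membered ring of C1, N9, C2, C7 and C6, with the methylene C2 between N9 and C7.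

For either member a barrier is the height above the separated molecules; all barriers here come from one level, B3LYP-D3(BJ)/def2-SVP, in the gas phase; gaps of 1.0 kcal/mol or less are left uncalled; both kinds of energy rest on the geometries computed at B3LYP-D3(BJ)/def2-SVP, and the harmonic frequencies are computed there too; 298.15 K and 1 atm, ideal gas, are the conditions of the free energies; the free energy, unlike the electronic energy, counts that two separate molecules give up free motion to reach one saddle point. In electronic energy the barrier is 7.7 kcal/mol for the hydrogen member and 3.9 kcal/mol for the methyl member: the two lie 3.8 kcal/mol apart, and the methyl member has the lower barrier. The hydrogen member's barrier stands at 21.3 kcal/mol and the methyl member's at 17.8 kcal/mol in free energy; the methyl member's is the lower by 3.5 kcal/mol. From electronic energy to free energy the hydrogen member's barrier moves by +13.6 kcal/mol and the methyl member's by +13.9 kcal/mol; the gap, the methyl member's barrier less the hydrogen member's, goes from -3.8 kcal/mol to -3.5 kcal/mol: a move of 0.3 kcal/mol. Taking the counted pairs of the class together, 164 pairs of 191 reactions, the sizes of the moves have these medians: 12.4 kcal/mol for a barrier, 0.5 kcal/mol for a gap; for eight of ten gaps the move is 1.1 kcal/mol or less; counted over the 113 pairs whose gap is called in electronic energy: the same order in free energy in 100, the other order in 1, too close to call in 12; the count takes in this pair too. Where a further pair of the class comes in, the gap in free energy is estimated as the gap in electronic energy, plus or minus 1.1 kcal/mol in eight cases of ten; a barrier by itself moves by 12.4 kcal/mol in the median, at least twice as far as a gap (0.5 kcal/mol); what is counted is what the change of the kind of energy does to a pair's gap, not the error of the harmonic treatment. The gap of this pair moves by 0.3 kcal/mol, which lies within the 1.1 kcal/mol that covers eight cases of ten; and the order stands: the lower barrier is the methyl member's in electronic energy and in free energy.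

How often such an estimate holds was counted on some computed cases of the class; for further cases it may hold less often.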